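In the substrate, `c1(NC(=O)C[N:9]2C[C@@H](O[C@H](C)C2)C)sccc1C(N)=O`, N9 is a ring nitrogen bonded to three carbons: two ring methylene groups and a side-chain methylene group next to an amide carbonyl. The ring also holds an oxygen atom, and two ring carbons each carry a methyl group. In the allyl bromide, `[CH2:3]([Br:6])C=C`, C3 is a methylene carbon bonded to Br6 and to a vinyl group. Written out, the step is `[N:9]1(CC(=O)Nc2sccc2C(=O)N)C[C@@H](O[C@H](C)C1)C.[Br:6][CH2:3]C=C>>C=C[CH2:3][N@@+:9]1(CC(=O)Nc2sccc2C(N)=O)C[C@@H](C)O[C@@H](C)C1.[Br-:6]`.

Which bonds change? N9-C3 forms and C3-Br6 breaks. The change drawn is an SN2 attack on an alkyl halide by a tertiary amine. The product has N9 bonded to four carbons with a formal positive charge, and Br6 stands apart as bromide.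

What would one expect from these structures? The forecaster reasoned that two neutral partners would become a separated charge pair, with nothing outside the molecules to stabilise the charge. Bromide should be a good leaving group, and the vinyl group on C3 should activate that carbon. The forecaster reasoned that N9 would be a good donor as a tertiary amine. The ring oxygen and the side chain should reduce its electron density. The forecaster thought that the amide hydrogens might reach the departing bromide only in part. It reasoned that they might also hold the two partners lower before reaction. That would offset part of the gain. From these opposing features it guessed a figure for the barrier. The forecaster expected a late transition state. It expected C3-Br6 to be stretched clearly past its usual length, and it expected N9-C3 to stay clearly longer than a finished ammonium bond.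

What do the two bonds look like at the saddle point? The computation yields C3-Br6 of length 1.97 Å in the path's first minimum, set against an N9-C3 distance of 1.53 Å in the path's last minimum. The optimised structure between these two has 2.02 Å for N9-C3 and 2.61 Å for C3-Br6 in the transition structure, with N9-C3-Br6 at 160° at the saddle. As to the forming bond, the blind forecast of 2.08 Å for N9-C3 at the saddle point is 0.06 Å longer than the calculated value. The forecast of 2.48 Å for C3-Br6 is 0.13 Å shorter than the calculated value.

How much bonding remains in each? GFN2-xTB yielded charges and Wiberg bond orders. The calculation shows an N9-C3 bond order of 0.34 at the saddle, beside a C3-Br6 bond order of 0.42.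

Which partner gives electrons? The substrate has given up charge at the transition state, and the allyl bromide has taken up charge at the saddle point.

How high is the barrier? The measure is gas-phase electronic energy, from the complex of both partners, where nothing else is named. OrbMol v2 (a neural network potential) yielded both geometries and energies. For this step the computation shows a barrier that comes to 30.5 kcal/mol. The blind guess of 15.0 kcal/mol for the barrier lies 15.5 kcal/mol under the calculated value. The path began from one starting conformer. The potential aims to copy ωB97M-V/def2-TZVPD.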